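`O=c1o[cH:2][cH:4][c:7](C(F)(F)F)[cH:1]1.C[C:8]#[C:5]C>>C[C:8]1=[C:5](C)[C@@H:2]2OC(=O)[C@H:1]1[C:7](C(F)(F)F)=[CH:4]2`

`CO[c:7]1[cH:4][cH:2]oc(=O)[cH:1]1.C[C:8]#[C:5]C>>CO[C:7]1=[CH:4][C@H:2]2OC(=O)[C@@H:1]1[C:8](C)=[C:5]2C`

As drawn, from left to right, either reaction is a Diels-Alder reaction of a 2-pyrone with an alkyne.

Same in both: the alkyne partner and the pyrone skeleton. The partner is a four-carbon alkyne, with C8 and C5 joined by the triple bond and one methyl group on each. The pyrone is a six-membered ring of five carbons and one oxygen, with a carbonyl group on the carbon next to that oxygen. Going round from the ring oxygen: C2, C4, C7, C1, then the carbonyl carbon. The diene part is the chain C1, C7, C4, C2, and C1 and C2 each carry one hydrogen.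

In both reactions two bonds form, C1-C8 and C2-C5, and no bond breaks as drawn. C8-C5 drops to a double bond, C1-C7 and C4-C2 drop to single bonds, and C7-C4 rises to a double bond.

The one change is the group on C7: a trifluoromethyl group in the trifluoromethyl member, a methoxy group, bonded through its oxygen, in the methoxy member. C7 forms no new bond to the alkyne. It is an inner carbon of the diene part, directly bonded to C1, which does form one.

Both products are bridged lactones. The ring oxygen and the carbonyl carbon remain as an ester bridge between C2 and C1, and a new carbon ring runs C1, C7, C4, C2, C5, C8. That ring holds the double bonds C7-C4, with the varied group on C7, and C8-C5, with its two methyl groups.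

The numbers compared are electronic energies in the gas phase; either member's barrier starts from the separated molecules; two barriers that lie 1.0 kcal/mol or less apart count as too close to call; each structure is the one optimised at B3LYP-D3(BJ)/def2-SVP, whatever the level of its energy.

For the trifluoromethyl member the barrier at B3LYP-D3(BJ)/def2-SVP is 18.6 kcal/mol, for the methoxy member it is 25.0 kcal/mol; the trifluoromethyl member's is the lower by 6.4 kcal/mol.

The trifluoromethyl member's barrier stands at 22.8 kcal/mol and the methoxy member's at 29.3 kcal/mol at ωB97M-V/def2-TZVP; the gap is 6.5 kcal/mol, and the lower barrier is the trifluoromethyl member's.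

Going from B3LYP-D3(BJ)/def2-SVP to ωB97M-V/def2-TZVP, the barrier of the trifluoromethyl member moves by +4.2 kcal/mol, that of the methoxy member by +4.3 kcal/mol; taken as the methoxy member's barrier less the trifluoromethyl member's, the gap is +6.4 kcal/mol at B3LYP-D3(BJ)/def2-SVP and +6.5 kcal/mol at ωB97M-V/def2-TZVP, a move of 0.1 kcal/mol.

Taking the counted pairs of the class together, 533 pairs of 315 reactions, 4.6 kcal/mol is the median size of a barrier's move and 0.6 kcal/mol that of a gap's; eight of ten gaps move by 1.4 kcal/mol or less; 344 of the pairs have a gap that is called at B3LYP-D3(BJ)/def2-SVP: at ωB97M-V/def2-TZVP the order is kept in 251 of these, turned round in 14 and too close to call in 79; the count holds this pair too.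

Where a further pair of the class comes in, the gap at ωB97M-V/def2-TZVP is estimated as the gap at B3LYP-D3(BJ)/def2-SVP, plus or minus 1.4 kcal/mol in eight cases of ten; the barriers themselves move at least twice as far: 4.6 kcal/mol in the median against 0.6 kcal/mol; none of these numbers says how accurate either level is.

This pair's gap moves by 0.1 kcal/mol, within the 1.4 kcal/mol that eight of ten keep; the pair's order holds: the trifluoromethyl member has the lower barrier at B3LYP-D3(BJ)/def2-SVP and at ωB97M-V/def2-TZVP.

How often such an estimate holds was counted on some computed cases of the class; for further cases it may hold less often.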